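`O=[c:5]1[o:1][n:8][c:2](-[c:9]2ccc(-c3cccc(C(F)(F)F)c3)o2)[o:4]1`

The question is how high the barrier of the step below is, and which number the words "the barrier" stand for.

The five-membered ring holds C5, O1, N8, C2 and O4. C5 carries the exocyclic carbonyl oxygen and sits between O1 and O4. N8 is bonded to O1 and to C2. C2 carries a furan ring through C9, and the far side of that furan bears a phenyl ring with a trifluoromethyl group. As drawn, the reaction is `O=[c:5]1[o:1][n:8][c:2](-[c:9]2ccc(-c3cccc(C(F)(F)F)c3)o2)[o:4]1>>O=[C:5]=[O:1].FC(F)(F)c1cccc(-c2cc[c:9]([N:8]=[C:2]=[O:4])o2)c1`.

As drawn, from left to right, this step is a loss of carbon dioxide from a dioxazolone to an isocyanate (the Lossen type).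

Reading the two sides against each other, one bond forms and three break. C9-N8 forms, while C9-C2, N8-O1 and C5-O4 break. C2-O4 and O1-C5 each rise to a double bond. C5 and O1 leave as carbon dioxide, and N8, C2 and O4 make up the isocyanate group on the furan.

From the structures one would expect these changes to reinforce each other. The forecaster reasoned that the nitrogen-oxygen bond was the weakest in the ring and that carbon dioxide was an exceptionally stable fragment. It reasoned that the electron-rich furan carbon should ease the shift onto nitrogen. The forecaster expected a barrier on the lower side for a ring of this kind, and it expected some cost from reorganising a cyclic array of bonds. The forecaster thought that a strained ring was being exchanged for two very stable cumulated molecules, and it expected a strongly exothermic step.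

Unless the sentence names something else, read every energy as electronic energy at ωB97M-V/def2-TZVP on geometries from B3LYP-D3(BJ)/def2-SVP in the gas phase and every barrier as measured from the reactant at its lowest located minimum.

The climb to the saddle point comes out as a 43.6 kcal/mol barrier at ωB97M-V/def2-TZVP//B3LYP-D3(BJ)/def2-SVP in the gas phase, in electronic energy, above the reactant at its lowest located minimum. On the height of this climb: the blind forecast of 32.0 kcal/mol for the barrier in electronic energy above the reactant at its lowest located minimum at ωB97M-V/def2-TZVP//B3LYP-D3(BJ)/def2-SVP in the gas phase lies 11.6 kcal/mol under the calculated value.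

The same saddle point carries other numbers. Counting zero-point energy, the step shows a 40.7 kcal/mol barrier at ωB97M-V/def2-TZVP//B3LYP-D3(BJ)/def2-SVP in the gas phase, in electronic energy with zero-point energy, above the reactant at its lowest located minimum. Enthalpy comes next, with a 41.4 kcal/mol barrier at ωB97M-V/def2-TZVP//B3LYP-D3(BJ)/def2-SVP in the gas phase, in enthalpy, above the reactant at its lowest located minimum.

The free energy of activation is the difference in Gibbs free energy between the saddle point and the reactant, the quantity that enters the rate expression of transition state theory. The harmonic treatment gives a 39.5 kcal/mol barrier at ωB97M-V/def2-TZVP//B3LYP-D3(BJ)/def2-SVP in the gas phase, in free energy (harmonic, 1 atm), above the reactant at its lowest located minimum. Treating the low modes after Grimme yields a 39.9 kcal/mol barrier at ωB97M-V/def2-TZVP//B3LYP-D3(BJ)/def2-SVP in the gas phase, in free energy (low modes after Grimme, 1 atm), above the reactant at its lowest located minimum. For the other standard state, the harmonic treatment gives a 39.5 kcal/mol barrier at ωB97M-V/def2-TZVP//B3LYP-D3(BJ)/def2-SVP in the gas phase, in free energy (harmonic, 1 M), above the reactant at its lowest located minimum. The low-mode treatment there yields a 39.9 kcal/mol barrier at ωB97M-V/def2-TZVP//B3LYP-D3(BJ)/def2-SVP in the gas phase, in free energy (low modes after Grimme, 1 M), above the reactant at its lowest located minimum.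

The step leads on to its products. The path ends at a -43.5 kcal/mol reaction energy at ωB97M-V/def2-TZVP//B3LYP-D3(BJ)/def2-SVP in the gas phase, in electronic energy, between the minima at the two ends of the path. The geometry level shows a -48.3 kcal/mol reaction energy at B3LYP-D3(BJ)/def2-SVP in the gas phase, in electronic energy, between the minima at the two ends of the path. The separated products show a -40.3 kcal/mol reaction energy at ωB97M-V/def2-TZVP//B3LYP-D3(BJ)/def2-SVP in the gas phase, in electronic energy, between the separate, relaxed molecules of the two sides. The blind forecast of -55.0 kcal/mol for the reaction energy in electronic energy between the separate, relaxed molecules of the two sides at ωB97M-V/def2-TZVP//B3LYP-D3(BJ)/def2-SVP in the gas phase lies 14.7 kcal/mol under the calculated value.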